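Look at the two molecules you start from: `CC[C:9]#[N+:6][CH2-:8]` and `C[C:1](C)=[CH:3]C(F)(F)F`. Both paths in this case begin from this one pair, and they part ways only in how its atoms meet. Take the nitrogen molecule. It has a methylene end, C8, joined to N6, and a triple bond joins N6 to C9, the carbon with the ethyl group. As drawn, N6 carries a formal positive charge and C8 a formal negative one. Now the other molecule. Its double bond joins C1, which carries two methyl groups, to C3, which carries one hydrogen and the trifluoromethyl group.

How can these four atoms pair up? There are two ways. One is drawn as `CC[C:9]#[N+:6][CH2-:8].C[C:1](C)=[CH:3]C(F)(F)F>>CC[C:9]1=[N:6][CH2:8][C@@H:3](C(F)(F)F)[C:1]1(C)C`. Here C9-C1 forms and C8-C3 forms. This is the methyl-bearing carbon at substituted carbon path: C1, with its two methyl groups, goes to C9, the carbon with the ethyl group. The other way is drawn as `CC[C:9]#[N+:6][CH2-:8].C[C:1](C)=[CH:3]C(F)(F)F>>CC[C:9]1=[N:6][CH2:8][C:1](C)(C)[C@H:3]1C(F)(F)F`. Here C9-C3 forms and C8-C1 forms. This is the methyl-bearing carbon at unsubstituted carbon path: C1 goes to the methylene end.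

Notice what the two drawings share. C1-C3 drops to a single bond on both paths. Each product, as drawn, holds a five-membered ring with one nitrogen atom in it. In both products the formal charges are gone and a double bond joins N6 to C9. On both paths C1 ends with four carbon neighbours, and C3 with three carbons and a hydrogen. What differs? The carbon with the trifluoromethyl group is bonded to C8 in one ring and to C9 in the other. You can read all of this off the drawings, with no calculation at all.

What is open, then? Where do the two new bonds stand at each transition state? How high is each barrier? Can the two paths be told apart?

Start with the measure for the bonds: bond orders are Wiberg bond orders in the IAO basis, at B3LYP-D3(BJ)/def2-SVP. Now follow the path that brings C1 to C9. C9-C1 has covered 25% of the way to its product bond order at the transition state of the methyl-bearing carbon at substituted carbon path, and C8-C3 has covered 20% of the way to its product bond order.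

Turn to the rival, where C1 meets the methylene end. C9-C3 has covered 20% of the way to its product bond order at the transition state of the methyl-bearing carbon at unsubstituted carbon path, and C8-C1 has covered 23% of the way to its product bond order. Which of these two bonds has come further? C8-C1 and C9-C3 are about equally far along at the transition state of the methyl-bearing carbon at unsubstituted carbon path.

How high does each path go? For that you need energies. Unless something else is named, an energy here is an electronic energy at ωB97M-V/def2-TZVP on geometries from B3LYP-D3(BJ)/def2-SVP in the gas phase and a barrier is counted from the separated molecules. Set the two paths side by side: the barrier in electronic energy above the separated molecules at ωB97M-V/def2-TZVP//B3LYP-D3(BJ)/def2-SVP in the gas phase on the methyl-bearing carbon at unsubstituted carbon path, 4.5 kcal/mol, and that on the methyl-bearing carbon at substituted carbon path, 3.6 kcal/mol, are about the same. Stated as a single gap, the barrier in electronic energy above the separated molecules at ωB97M-V/def2-TZVP//B3LYP-D3(BJ)/def2-SVP in the gas phase of the methyl-bearing carbon at substituted carbon path and that of the methyl-bearing carbon at unsubstituted carbon path lie 0.9 kcal/mol apart, which counts as about the same. Can you name a winner from this? The methyl-bearing carbon at substituted carbon path and the methyl-bearing carbon at unsubstituted carbon path lie too close to name a winner.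

Now look at the transition states themselves. Where do they sit on the way from the separated molecules to the rings? The transition state is early in both paths. And how do the two new bonds compare across the paths? The two paths are about the same in the mean share of their change in bond order that the two forming bonds have made and the synchronicity, all at the transition state.

The two rings still differ in where the trifluoromethyl group stands. What does the calculation give for making each of them? The reaction energy in electronic energy between the separate, relaxed molecules of the two sides at ωB97M-V/def2-TZVP//B3LYP-D3(BJ)/def2-SVP in the gas phase on the methyl-bearing carbon at unsubstituted carbon path, -77.4 kcal/mol, and that on the methyl-bearing carbon at substituted carbon path, -78.4 kcal/mol, are about the same.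

Last, look at the two barriers once more, this time as the geometry optimisation itself sees them: the barrier in electronic energy above the separated molecules at B3LYP-D3(BJ)/def2-SVP in the gas phase on the methyl-bearing carbon at unsubstituted carbon path, 0.5 kcal/mol, and that on the methyl-bearing carbon at substituted carbon path, 0.1 kcal/mol, are about the same.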